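In `C[Si](C)(C)[N:1]=[N+:4]=[N-:7].C[C:2]#[CH:9]>>C[Si](C)(C)[n:1]1[n:4][n:7][c:2](C)[cH:9]1`, the bonds that have to be made are N1-C9 and N7-C2.

The step drawn here, read from left to right, is a 1,3-dipolar cycloaddition of an azide to an alkyne.

What are the two molecules? The azide is trimethylsilyl azide: a silicon atom with three methyl groups, bonded to the nitrogen chain N1, N4, N7. N1-N4 and N4-N7 are both drawn as double bonds, with a positive formal charge on N4 and a negative one on N7. The alkyne is propyne, and C9-C2 is its triple bond.

What sits at the reacting atoms? N1 carries the silicon of the trimethylsilyl group, C2 carries a methyl group, and C9 carries one hydrogen. N7 is the end of the chain and is bonded to N4 alone.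

Does any bond have to break? None does as drawn. N1-N4, N4-N7 and C9-C2 each remain as a bond between the same two atoms.

What does the product look like? It is a triazole without formal charges, a five-membered ring of N1, N4, N7, C2 and C9.

Barriers are told in electronic energy, at B3LYP-D3(BJ)/def2-SVP; every structure stays as optimised in the gas phase; a solvent model changes the energy alone; barriers are heights above the separated molecules.

The barrier of this step is 17.9 kcal/mol in the gas phase, 19.1 kcal/mol in a conductor-like polarizable continuum model of toluene; that makes a shift of +1.2 kcal/mol.

With 486 steps of this class counted, the same change of medium shifts the barrier by +1.1 kcal/mol in the median, and by +0.6 kcal/mol to +1.7 kcal/mol in eight of ten; this step belongs to those counted and lies within that span.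

When a further step of the class is taken up, the barrier in the conductor-like model of toluene is estimated as the one in the gas phase plus 1.1 kcal/mol, in most cases within 0.6 kcal/mol, the farthest that the span runs from its median; such a margin leaves the continuum model's own error aside; with 0.6 kcal/mol of margin on 1.1 kcal/mol, eight cases of ten share the sign of the shift, while its size runs from +0.6 kcal/mol to +1.7 kcal/mol.

Worked through for this step, 17.9 kcal/mol plus 1.1 kcal/mol equals 19.0 kcal/mol; computed in the conductor-like model of toluene, the barrier is 19.1 kcal/mol, so that 0.1 kcal/mol lies between the two, inside the margin; had nothing been added, 1.2 kcal/mol would lie between the two.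

How often such an estimate holds was counted on some computed cases of the class; for further cases it may hold less often.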